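`COC(=O)[C:8](S(C)(=O)=O)=[N+:9]=[N-:5].C[C:3]#[C:7]Br`

I start with what sits on the reacting atoms. C8 carries an ester group and a methylsulfonyl group, and it is bonded to N9, which is bonded to the terminal N5. The other molecule has a triple bond between C3 and C7. C3 bears a methyl group and C7 bears a bromine. Here is the reaction as drawn: `COC(=O)[C:8](S(C)(=O)=O)=[N+:9]=[N-:5].C[C:3]#[C:7]Br>>COC(=O)[C@:8]1(S(C)(=O)=O)[N:9]=[N:5][C:3](C)=[C:7]1Br`.

As drawn, from left to right, this step is a 1,3-dipolar cycloaddition of a diazo compound to an alkyne.

I commit to the bonds. Two bonds form, C8-C7 and N5-C3. The atoms C8, C7, C3, N5 and N9 make up the product ring, a ring of five atoms.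

Now the forecast from the structures alone. The forecaster reasoned that the two groups on C8 would leave the dipole short of electrons. It expected a moderate orbital gap to the alkyne. The forecaster thought the groups on C8 and the bromine on C7 would raise the barrier somewhat. It expected the alkyne to bend appreciably on the way up. The forecaster reasoned that two pi bonds would give way to two sigma bonds in a five-membered ring. It expected the step to run strongly downhill.

I need a convention before any number: energies are given in electronic energy at ωB97M-V/def2-TZVP//B3LYP-D3(BJ)/def2-SVP in the gas phase and a barrier is counted from the separated molecules, unless something else is named.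

The climb comes out as a barrier of 23.0 kcal/mol at ωB97M-V/def2-TZVP//B3LYP-D3(BJ)/def2-SVP in the gas phase, in electronic energy, above the separated molecules.

The blind forecast of 22.0 kcal/mol for the barrier in electronic energy above the separated molecules at ωB97M-V/def2-TZVP//B3LYP-D3(BJ)/def2-SVP in the gas phase was 1.0 kcal/mol too low, which counts as a hit.

Now I change the kind of energy and keep the saddle point. I add the zero-point energy first, and I get a barrier of 23.4 kcal/mol at ωB97M-V/def2-TZVP//B3LYP-D3(BJ)/def2-SVP in the gas phase, in electronic energy with zero-point energy, above the separated molecules. At B3LYP-D3(BJ)/def2-SVP in the gas phase, electronic energy with zero-point energy in place of electronic energy moves the barrier, counted from the separated molecules, by 0.4 kcal/mol: the two values count as about the same.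

Enthalpy is my next stop, and the calculation has a barrier of 23.2 kcal/mol at ωB97M-V/def2-TZVP//B3LYP-D3(BJ)/def2-SVP in the gas phase, in enthalpy, above the separated molecules.

The free energy of activation is the gap in free energy between the saddle point and the separated molecules, at a stated temperature and standard state.

The harmonic treatment gives a barrier of 35.2 kcal/mol at ωB97M-V/def2-TZVP//B3LYP-D3(BJ)/def2-SVP in the gas phase, in free energy (harmonic, 1 atm), above the separated molecules. At B3LYP-D3(BJ)/def2-SVP in the gas phase, free energy (harmonic, 1 atm) in place of electronic energy raises the barrier, counted from the separated molecules, by 12.2 kcal/mol.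

I switch the standard state and note a barrier of 33.3 kcal/mol at ωB97M-V/def2-TZVP//B3LYP-D3(BJ)/def2-SVP in the gas phase, in free energy (harmonic, 1 M), above the separated molecules.

Next I change the treatment of the low modes. Now I have a barrier of 36.2 kcal/mol at ωB97M-V/def2-TZVP//B3LYP-D3(BJ)/def2-SVP in the gas phase, in free energy (low modes after Grimme, 1 atm), above the separated molecules.

The same treatment at the other standard state gives a barrier of 34.3 kcal/mol at ωB97M-V/def2-TZVP//B3LYP-D3(BJ)/def2-SVP in the gas phase, in free energy (low modes after Grimme, 1 M), above the separated molecules.

That settles the kinds of energy. I go back to electronic energy, keep the geometries and change the level.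

In the calculation, one set of structures, the saddle point and the minima on both sides as optimised at B3LYP-D3(BJ)/def2-SVP, gives a barrier in electronic energy above the separated molecules in the gas phase of 16.6 kcal/mol at B3LYP-D3(BJ)/def2-SVP, 26.2 kcal/mol at B3LYP/6-31G(d), 20.5 kcal/mol at B3LYP-D3(BJ)/def2-TZVP, 17.5 kcal/mol at PBE0-D3(BJ)/def2-SVP and 23.0 kcal/mol at ωB97M-V/def2-TZVP.

I take each shift in turn. From B3LYP-D3(BJ)/def2-SVP to B3LYP/6-31G(d)//B3LYP-D3(BJ)/def2-SVP the barrier, counted from the separated molecules, rises by 9.6 kcal/mol; both barriers are in electronic energy in the gas phase.

Next, from B3LYP-D3(BJ)/def2-SVP to B3LYP-D3(BJ)/def2-TZVP//B3LYP-D3(BJ)/def2-SVP the barrier, counted from the separated molecules, rises by 3.9 kcal/mol; both barriers are in electronic energy in the gas phase.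

And from B3LYP-D3(BJ)/def2-SVP to PBE0-D3(BJ)/def2-SVP//B3LYP-D3(BJ)/def2-SVP the barrier, counted from the separated molecules, moves by 0.9 kcal/mol: the two values count as about the same; both barriers are in electronic energy in the gas phase.

Where does the step lead? It leads to the ring `COC(=O)[C@]1(S(C)(=O)=O)N=NC(C)=C1Br`.

The path ends with a -39.8 kcal/mol reaction energy at ωB97M-V/def2-TZVP//B3LYP-D3(BJ)/def2-SVP in the gas phase, in electronic energy, between the minima at the two ends of the path.

The geometry's own level gives a -38.6 kcal/mol reaction energy at B3LYP-D3(BJ)/def2-SVP in the gas phase, in electronic energy, between the minima at the two ends of the path.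

The separate molecules give a -50.9 kcal/mol reaction energy at ωB97M-V/def2-TZVP//B3LYP-D3(BJ)/def2-SVP in the gas phase, in electronic energy, between the separate, relaxed molecules of the two sides.

The blind forecast of -46.0 kcal/mol for the reaction energy in electronic energy between the separate, relaxed molecules of the two sides at ωB97M-V/def2-TZVP//B3LYP-D3(BJ)/def2-SVP in the gas phase was 4.9 kcal/mol too high.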